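I look at the step as drawn: `O=[C:9]=[CH2:8].CCC=[C:7]=[O:2]>>CC/C=[C:7]1/[CH2:8][C:9](=O)[O:2]1`. On the left, C8 is a methylene end with two hydrogens, double-bonded to C9. C9 carries a terminal oxygen. In the other molecule, C7 is the central carbon between O2 and a carbon with one hydrogen and an ethyl group. That ethyl group is the only alkyl group in the reaction, and it is bonded next to C7, one atom away. On the right I count a ring of four atoms: C7, C8, C9 and O2. C9 holds its outer oxygen as a carbonyl group. C7 holds its double bond to the carbon with the ethyl group, now outside the ring.

Two bonds form. C8-C7 is a new bond, and C9-O2 is a new bond. C8-C9 drops to a single bond, and C7-O2 drops to a single bond. As drawn, from left to right, this step is a [2+2] cycloaddition of two ketenes to a 4-alkylidene beta-lactone (the diketene type).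

Now the energies. I take the saddle point and the minima on both sides as optimised at B3LYP-D3(BJ)/def2-SVP in gas phase. Every other level is a single point on those geometries. How high is the saddle point? How much energy separates the two sides? How far do these numbers differ from level to level? I leave all three open until I reach each number.

The level is B3LYP-D3(BJ)/def2-SVP in the gas phase and the energies are given in electronic energy, unless something else is named; a barrier is counted from the separated molecules. For the climb, the calculation finds a barrier of 20.4 kcal/mol in electronic energy above the separated molecules at B3LYP-D3(BJ)/def2-SVP in the gas phase. For the two sides, I note a reaction energy in electronic energy between the separate, relaxed molecules of the two sides at B3LYP-D3(BJ)/def2-SVP in the gas phase that comes to -29.1 kcal/mol.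

I go on with the functional of the geometry and change the basis set. What is the climb now? On those geometries, the calculation yields a barrier of 18.7 kcal/mol in electronic energy above the separated molecules at B3LYP-D3(BJ)/6-31G(d)//B3LYP-D3(BJ)/def2-SVP in the gas phase. Set against B3LYP-D3(BJ)/def2-SVP, B3LYP-D3(BJ)/6-31G(d)//B3LYP-D3(BJ)/def2-SVP lowers the barrier, counted from the separated molecules, by 1.7 kcal/mol, both in electronic energy in the gas phase. For the two sides, I note a reaction energy in electronic energy between the separate, relaxed molecules of the two sides at B3LYP-D3(BJ)/6-31G(d)//B3LYP-D3(BJ)/def2-SVP in the gas phase that comes to -31.2 kcal/mol.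

Now I change the functional and keep the structures. What does the saddle point cost here? On the same geometries, I now get a barrier of 22.6 kcal/mol in electronic energy above the separated molecules at M06-2X/6-311+G(d,p)//B3LYP-D3(BJ)/def2-SVP in the gas phase. Set against B3LYP-D3(BJ)/def2-SVP, M06-2X/6-311+G(d,p)//B3LYP-D3(BJ)/def2-SVP raises the barrier, counted from the separated molecules, by 2.2 kcal/mol, both in electronic energy in the gas phase. The two sides give a reaction energy in electronic energy between the separate, relaxed molecules of the two sides at M06-2X/6-311+G(d,p)//B3LYP-D3(BJ)/def2-SVP in the gas phase that comes to -27.3 kcal/mol.

One functional remains. How high is the saddle point this time? The last answer, again on those geometries, is a barrier of 22.4 kcal/mol in electronic energy above the separated molecules at ωB97X-D/6-311+G(d,p)//B3LYP-D3(BJ)/def2-SVP in the gas phase. Set against B3LYP-D3(BJ)/def2-SVP, ωB97X-D/6-311+G(d,p)//B3LYP-D3(BJ)/def2-SVP raises the barrier, counted from the separated molecules, by 2.0 kcal/mol, both in electronic energy in the gas phase. The two sides give a reaction energy in electronic energy between the separate, relaxed molecules of the two sides at ωB97X-D/6-311+G(d,p)//B3LYP-D3(BJ)/def2-SVP in the gas phase that comes to -27.9 kcal/mol.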